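What lay before the forecaster was a pair of drawn molecules, the list of bonds that change, and the method by which the step was to be treated; no energy, no length and no bond order was in view. From the drawings alone the following can be read. To fix the names, partner A is `[CH2:2]=[CH:1][C:9](=[O:5])C1CC1`, which bears C1, C2, O5 and C9, and partner B is `[CH:8]1=[CH:3]C1`, which bears C3 and C8. In partner A a vinyl group and a cyclopropyl ring stand on the same carbonyl carbon, C9, so that C2, C1, C9 and O5 make a chain of four atoms. Partner B is a ring of three carbons with one double bond, C3-C8. Two new bonds form, C2-C3 and O5-C8. Within the chain C2-C1 drops to a single bond, C1-C9 rises to a double bond and C9-O5 drops to a single bond, while in the other molecule C3-C8 drops to a single bond. The product `C1=C(C2CC2)O[C@@H]2C[C@@H]2C1` holds a ring of six atoms with one oxygen in it, fused to the three-membered ring that remains.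

The forecaster reasoned that the reactivity of the small-ring alkene would come from the relief gained on opening its double bond and from a high-lying olefin orbital. It reasoned that the terminal carbon of the enone would interact most strongly with that olefin, so that the carbon-carbon contact should be the tighter of the two at the saddle point. The carbon-oxygen contact was expected to remain the longer one. The forecaster argued that this relief would place the transition state ahead of much bond formation, so that its geometry should look early. On the energy, the forecaster thought that the enthalpic part of the barrier would be kept down by the reactivity of the alkene. It expected the loss of entropy on bringing two molecules together to add to the free energy, and it expected a further cost from keeping the enone in the arrangement that the ring closure needs.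

The calculation locates a transition state in which the reacting atoms form a ring of six atoms, of endo shape, and the path has a single stage. The geometry comes up at once. The optimised saddle point has a C2-C3 distance of 2.12 Å at the transition state. For this carbon-carbon contact, the forecast of 2.15 Å for C2-C3 is 0.03 Å longer than the calculated value and counts as a hit. The other new bond is found with an O5-C8 distance of 2.27 Å. The forecast of 2.45 Å for O5-C8 is 0.18 Å longer than the calculated value. For scale, the path ends with a C2-C3 distance of 1.52 Å at the product end of the path and an O5-C8 distance of 1.40 Å.

Distances say how close the atoms stand; how much bonding there is between them is a separate question, and it needs a definition: by bond order is meant the Wiberg bond order in the IAO basis, by charge the IAO charge, at B3LYP-D3(BJ)/def2-SVP. By that measure C2-C3 stands at 37% of its change in bond order at the transition state, and O5-C8 stands at 21% of its change in bond order. Over both, the two forming bonds have made 29% of their change in bond order on average. As to where the saddle point lies along the reaction, the blind forecast that the transition state would be early holds: this is an early transition state.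

The energies remain, and their convention has to be set down: unless something else is named, an energy here is a free energy (low modes after Grimme, 1 M) at ωB97M-V/def2-TZVP on geometries from B3LYP-D3(BJ)/def2-SVP in the gas phase, and a barrier is counted from the separated molecules. Bending the two molecules into their shapes at the saddle point costs an electronic distortion energy of partner A of 10.0 kcal/mol at B3LYP-D3(BJ)/def2-SVP in the gas phase and an electronic distortion energy of partner B of 8.0 kcal/mol at B3LYP-D3(BJ)/def2-SVP in the gas phase. Against these stands an electronic interaction energy of -12.5 kcal/mol between the two distorted partners at the transition state at B3LYP-D3(BJ)/def2-SVP in the gas phase. The outcome is a 5.6 kcal/mol barrier in electronic energy above the separated molecules at B3LYP-D3(BJ)/def2-SVP in the gas phase. Across the whole step the computed balance is a reaction energy of -35.4 kcal/mol in free energy (low modes after Grimme, 1 M) between the separate, relaxed molecules of the two sides at ωB97M-V/def2-TZVP//B3LYP-D3(BJ)/def2-SVP in the gas phase. The climb to the saddle point comes out as a 24.1 kcal/mol barrier in free energy (low modes after Grimme, 1 M) above the separated molecules at ωB97M-V/def2-TZVP//B3LYP-D3(BJ)/def2-SVP in the gas phase. Concerning that figure, the blind forecast of 26.0 kcal/mol for the barrier in free energy (low modes after Grimme, 1 M) above the separated molecules at ωB97M-V/def2-TZVP//B3LYP-D3(BJ)/def2-SVP in the gas phase lies 1.9 kcal/mol over the calculated value and counts as a hit.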